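A dipole meets an alkene: that was the forecaster's first thought on seeing the two structures. I retell its reasoning before I look at anything else.

The forecaster reasoned that the acetyl group on the dipole carbon would pull the dipole's frontier orbitals down. It reasoned that the main interaction should then run from the filled pi orbital of the alkene into the empty orbital of the dipole. The forecaster judged the alkene to be a plain partner with nothing to help it along. The barrier, it thought, should sit where cycloadditions of this kind to simple alkenes sit, and the acetyl group might take a little off. For the geometry, the forecaster pictured two forming bonds of unequal length. It reasoned that overlap should be strongest at the carbon end of the dipole, so that the carbon-carbon contact would be the shorter one. The oxygen contact to the inner alkene carbon was expected to be the longer one. The forecaster argued that two new sigma bonds and a ring should release a lot of energy, so the saddle point would come early.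

Now I go through it myself. I start with names. Partner A is `CC(=O)[C:7]#[N+:6][O-:8]`, which bears N6, C7 and O8, and partner B is `C=CC[CH:4]=[CH2:2]`, which bears C2 and C4. The whole change reads `CC(=O)[C:7]#[N+:6][O-:8].C=CC[CH:4]=[CH2:2]>>C=CC[C@@H:4]1[O:8][N:6]=[C:7](C(C)=O)[CH2:2]1`. I read the bonds off the drawing. C7-C2 forms. O8-C4 forms. C2-C4 drops to a single bond, and N6-C7 drops from a triple to a double bond. The product `C=CC[C@H:4]1[CH2:2][C:7](C(C)=O)=[N:6][O:8]1` carries a ring of five atoms, with the allyl group on C4 and the acetyl group still on C7.

What does the saddle point look like? I take the carbon-carbon contact. The optimised structure has a C7-C2 distance of 2.22 Å at the transition state. On this length, the forecast of 2.20 Å for C7-C2 came out 0.02 Å too short, which counts as a hit. For scale, I note a C7-C2 distance of 1.50 Å at the product end of the path.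

Then the oxygen contact. Here the calculation finds an O8-C4 distance of 2.60 Å at the transition state. The forecast of 2.42 Å for O8-C4 came out 0.18 Å too short. The ring ends with an O8-C4 distance of 1.47 Å at the product end of the path.

Lengths are one measure. Bond orders are another, and I need a convention for them: the bond orders are of Wiberg's kind, in the IAO basis and the charges are IAO charges, at B3LYP-D3(BJ)/def2-SVP. With that fixed, C7-C2 stands at 25% of its change in bond order at the transition state, and O8-C4 stands at 16% of its change in bond order. I also want one figure for the pair: on average the two forming bonds stand at 21% of their change in bond order. As to where the saddle point lies on the path, the blind forecast that the transition state would be early holds: the transition state is early.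

What about the direction of electron flow? I check the orbitals: the gap from the HOMO of partner A to the LUMO of partner B at B3LYP-D3(BJ)/def2-SVP, 7.6 eV, is larger than the gap from the HOMO of partner B to the LUMO of partner A at B3LYP-D3(BJ)/def2-SVP, 4.8 eV. The charge count at the saddle point says that partner B has given up 0.09 e of charge at the transition state.

What does it cost to bend the two molecules into shape? I commit to the convention for energies now: the level is ωB97M-V/def2-TZVP//B3LYP-D3(BJ)/def2-SVP in the gas phase and the energies are given in electronic energy, unless something else is named; a barrier is counted from the separated molecules. On the bending, the electronic distortion energy of partner B at B3LYP-D3(BJ)/def2-SVP in the gas phase, 2.9 kcal/mol, is smaller than that of partner A, 14.9 kcal/mol. Against that cost stands an electronic interaction energy of -12.7 kcal/mol between the two distorted partners at the transition state at B3LYP-D3(BJ)/def2-SVP in the gas phase.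

Where does the reaction end in energy? The computed answer is a -57.1 kcal/mol reaction energy in electronic energy between the separate, relaxed molecules of the two sides at ωB97M-V/def2-TZVP//B3LYP-D3(BJ)/def2-SVP in the gas phase.

The height of the climb is what remains. Across the functionals, the barrier in electronic energy above the separated molecules in the gas phase, always with the saddle point and the minima on both sides as optimised at B3LYP-D3(BJ)/def2-SVP, comes to 5.0 kcal/mol at B3LYP-D3(BJ)/def2-SVP, 11.2 kcal/mol at M06-2X/def2-TZVP, 9.6 kcal/mol at ωB97X-D/6-311+G(d,p), 10.9 kcal/mol at ωB97X-D/def2-TZVP and 9.5 kcal/mol at ωB97M-V/def2-TZVP. Regarding that final entry, the blind forecast of 13.0 kcal/mol for the barrier in electronic energy above the separated molecules at ωB97M-V/def2-TZVP//B3LYP-D3(BJ)/def2-SVP in the gas phase came out 3.5 kcal/mol too high.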